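In `C[C:8]1=[N+:3]([O-:1])CCC1.c1coc([C:7]#[CH:9])c1>>C[C@@:8]12CCC[N:3]1[O:1][C:7](c1ccco1)=[CH:9]2`, C8 carries a methyl group and stands in a five-membered ring, where it is doubly bonded to N3. N3 bears a positive formal charge and is bonded to O1, which bears a negative one. In the alkyne, C7 carries a furan ring, and C9 at the end of the triple bond carries a hydrogen. The step drawn here, read from left to right, is a 1,3-dipolar cycloaddition of a nitrone to an alkyne. Two bonds form, C8-C9 and O1-C7. C8-N3 drops to a single bond, and C9-C7 goes from a triple to a double bond. C8 ends with four neighbours other than hydrogen, and the atoms C8, N3, O1, C7 and C9 close a new ring.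

The forecaster reasoned that the fully substituted C8 would raise the barrier somewhat. It reasoned that an alkyne should react less readily than the corresponding alkene. The forecaster expected a downhill reaction, since two pi bonds would give way to two sigma bonds. It argued, mistakenly, that the gain per bond should be smaller for an alkyne than for an alkene, when in fact addition to an alkyne generally releases more energy. It also argued that the new bicyclic system should give some of the gain back. Conjugation of the furan ring with the new double bond should help the product.

Unless something else is named, barriers are counted from the separated molecules and given in electronic energy, in the gas phase, at ωB97M-V/def2-TZVP//B3LYP-D3(BJ)/def2-SVP. The climb to the saddle point comes out as a 14.1 kcal/mol barrier at ωB97M-V/def2-TZVP//B3LYP-D3(BJ)/def2-SVP in the gas phase, in electronic energy, above the separated molecules. Concerning the height of this climb, the blind forecast of 14.0 kcal/mol for the barrier in electronic energy above the separated molecules at ωB97M-V/def2-TZVP//B3LYP-D3(BJ)/def2-SVP in the gas phase came out 0.1 kcal/mol too low, which counts as a hit.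

The first correction leads to a 15.0 kcal/mol barrier at ωB97M-V/def2-TZVP//B3LYP-D3(BJ)/def2-SVP in the gas phase, in electronic energy with zero-point energy, above the separated molecules. The enthalpy of activation is the heat that must be put in, at constant pressure, to take the reactants to the transition state. For this step the calculation has a 14.5 kcal/mol barrier at ωB97M-V/def2-TZVP//B3LYP-D3(BJ)/def2-SVP in the gas phase, in enthalpy, above the separated molecules. Free energy comes next, with a 27.5 kcal/mol barrier at ωB97M-V/def2-TZVP//B3LYP-D3(BJ)/def2-SVP in the gas phase, in free energy (harmonic, 1 atm), above the separated molecules. The treatment of the low modes then leads to a 28.6 kcal/mol barrier at ωB97M-V/def2-TZVP//B3LYP-D3(BJ)/def2-SVP in the gas phase, in free energy (low modes after Grimme, 1 atm), above the separated molecules. Another standard state brings a 25.6 kcal/mol barrier at ωB97M-V/def2-TZVP//B3LYP-D3(BJ)/def2-SVP in the gas phase, in free energy (harmonic, 1 M), above the separated molecules. With the low modes treated in the same way, the figure stands at a 26.7 kcal/mol barrier at ωB97M-V/def2-TZVP//B3LYP-D3(BJ)/def2-SVP in the gas phase, in free energy (low modes after Grimme, 1 M), above the separated molecules.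

So far the count has begun at the separated molecules. The two partners also form a complex at the reactant end of the path, and that minimum is a starting point of its own. The climb from there amounts to a 22.7 kcal/mol barrier at ωB97M-V/def2-TZVP//B3LYP-D3(BJ)/def2-SVP in the gas phase, in electronic energy, above the complex of the two partners. The free-energy count from this zero gives a 24.5 kcal/mol barrier at ωB97M-V/def2-TZVP//B3LYP-D3(BJ)/def2-SVP in the gas phase, in free energy (low modes after Grimme, 1 atm), above the complex of the two partners.

The step has a -38.5 kcal/mol reaction energy at ωB97M-V/def2-TZVP//B3LYP-D3(BJ)/def2-SVP in the gas phase, in electronic energy, between the minima at the two ends of the path. It has a -33.9 kcal/mol reaction energy at B3LYP-D3(BJ)/def2-SVP in the gas phase, in electronic energy, between the minima at the two ends of the path. It also has a -49.4 kcal/mol reaction energy at ωB97M-V/def2-TZVP//B3LYP-D3(BJ)/def2-SVP in the gas phase, in electronic energy, between the separate, relaxed molecules of the two sides. The blind forecast of -36.0 kcal/mol for the reaction energy in electronic energy between the separate, relaxed molecules of the two sides at ωB97M-V/def2-TZVP//B3LYP-D3(BJ)/def2-SVP in the gas phase came out 13.4 kcal/mol too high.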